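The bonds that change can be read off the labelled reaction `C[CH:4](C)[CH2:9][NH:7][NH:6]C(=O)O>>C[CH2:4]C.[O-]/C(O)=[N:6]\[NH+:7]=[CH2:9]`. The reactant is a hydrazine that carries an isobutyl group on one nitrogen and a carboxylic acid group on the other. Propane and a fragment with a methylene end leave it. C4-H6 forms, while C4-C9 and N6-H6 break. In the calculation, where the path ends, the product molecules lie side by side in one complex.

The IAO charges on the named atoms, at B3LYP-D3(BJ)/def2-SVP, in e, each at the reactant end of the path, at the transition state and at the product end: N7 -0.31, -0.13, 0.05; C9 -0.13, -0.14, -0.20; C4 -0.09, -0.25, -0.22; H6 0.26, 0.20, 0.12; N6 -0.28, -0.34, -0.41. C4 is the branching carbon of the isobutyl group, bonded to two methyl groups and to the methylene carbon C9, and the largest shift toward negative charge among the named atoms on the way to the transition state is C4's: 0.16 e. N7 is the nitrogen that bears the methylene carbon and stands next to the carboxyl-bearing nitrogen N6, and the largest shift toward positive charge among the named atoms on the way to the transition state is N7's: 0.18 e.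

Once more in the order reactant end of the path, transition state, product end, the bonds that change have these Wiberg orders (IAO basis, at B3LYP-D3(BJ)/def2-SVP): C4-H6 0.00, 0.39, 0.94; C4-C9 0.98, 0.39, 0.00; N6-H6 0.89, 0.50, 0.01; C9-N7 1.00, 1.37, 1.63. Besides these, as drawn, the bond from N6 to the carboxyl carbon rises to a double bond and the carboxyl C=O drops to a single bond. The carbon-carbon bond C4-C9 joins the branching carbon to the methylene group, and the hydrogen H6 starts on the nitrogen next to the carboxyl group; of the bonds that form or break, C4-C9, which breaks, has come furthest at the transition state, 60% of its change in bond order, and C4-H6, which forms, least, 41%. The synchronicity at the transition state is 0.88: it is counted only over the bonds that form or break (C4-H6, C4-C9 and N6-H6), not over those that only change their order, and 1 would mean that all of them have gone through the same share of their change in bond order. Added up over the changing bonds that end at one atom, the Wiberg orders at the reactant end of the path, at the transition state and at the product end come to: C4 (C4-H6 and C4-C9): 0.98, 0.78, 0.94, lowest at the transition state. For the passage of H6 to the isopropyl carbon in the same step that frees the methylene fragment, the computed path has a barrier in electronic energy above the minimum at the reactant end of the path at ωB97M-V/def2-TZVP//B3LYP-D3(BJ)/def2-SVP in the gas phase that comes to 71.8 kcal/mol.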